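`[Pd+:6]<-1(<-[P:3](C)(C)CCC[P:4]1(C)C)[CH2:5][CH2:1]c1c2c(CN(S(c3cc(C(O)=O)ccc3)(=O)=O)CC2)ccc1`

The organic partner is an arylethyl group, held on Pd6 through its end carbon C5. Its neighbour C1 carries H1 and the aromatic ring of a fused bicycle, whose ring nitrogen bears a sulfonyl group leading on to a benzoic acid. That acid and the sulfonyl group stand well away from the metal. The step reads as follows: `[Pd+:6]<-1(<-[P:3](C)(C)CCC[P:4]1(C)C)[CH2:5][CH2:1]c1c2c(CN(S(c3cc(C(O)=O)ccc3)(=O)=O)CC2)ccc1>>[PdH+:6]<-1<-2(<-[P:3](C)(C)CCC[P:4]1(C)C)<-[CH2:5]=[CH:1]2c1cccc2CN(S(c3cccc(C(O)=O)c3)(=O)=O)CCc12`.

In kind, the step is a beta-hydride elimination at cationic palladium. Arrows mark ligand atoms that lend electrons to the metal, and neighbouring carbons with arrows are held side-on as one unit. The neural network potential OrbMol v2 provided the structures and energies.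

Now read the metal. The ligands on Pd6 at the start include bis(dimethylphosphino)propane; P3 and P4 each carry methyl groups and close a chelate ring with Pd6. Which atoms move? As drawn, Pd6-H1 forms, and C1-H1 breaks; C1 joins Pd6 as part of the bound alkene. The aryl group stays on C1 throughout, and C5 stays on the metal.

Three questions remain open in the drawing. Does the metal already touch the hydrogen that will move? Though it is not drawn, at the start H1 and C1 are already held by Pd6, an agostic contact. What faces what across the metal? On Pd6, C5 lies opposite P3 at the start and the former H1 opposite P4 at the end, and no rearranged form was calculated. What charge does the system carry? The system is a singly charged cation, taken without a counterion.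

Take the shape at the three points, starting with the hydrogen. C1-H1 passes from 1.18 Å in the reactant form to 1.70 Å in the transition structure. Pd6-H1 is 1.59 Å at the transition state and 1.57 Å in the product form. Then comes the carbon that joins the metal. In the reactant form Pd6-C1 is 2.34 Å, at the saddle point 2.30 Å. Next, follow the chain that becomes the alkene. Pd6-C5 measures 2.15 Å in the transition state, against 2.03 Å in the reactant form and 2.31 Å in the product form. C5-C1 measures 1.41 Å at the transition state, against 1.50 Å in the reactant form and 1.36 Å in the product form. Last, read the chelate. Pd6-P4 goes from 2.24 Å in the reactant form to 2.32 Å at the saddle point and to 2.36 Å in the product form. Pd6-P3 moves from 2.35 Å through 2.29 Å in the transition structure to 2.24 Å. Together these values trace the hydrogen passing from carbon to metal as the chain turns into a side-on alkene.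

Energies complete the answer. OrbMol v2 aims to copy ωB97M-V/def2-TZVPD, and a small network taught at this level on like steps corrected its electronic energies. Zero-point energy is missing from the electronic energies, and a hydrogen moves in this step. Counting starts at the starting minimum, in gas-phase electronic energy. The forward step passes over a barrier of 5.7 kcal/mol. The path began from one initial conformer. The second minimum sits 3.7 kcal/mol above the first. In one direction, forward or back, the barrier is near the error of the method. Just this step of the cycle was computed.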